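How high is the barrier in this step? Before you answer, look at the drawing and read it atom by atom.

`[Pd+:5](<-[P:4](c1ccccc1)(c1ccccc1)c1ccccc1)(<-[OH:2][B-:6]1([c:3]2ccc(F)cc2)OCCO1)[c:1]1c([nH]cc1)/C=C/C=C/C=C/C(OCC)=O>>[Pd:5](<-[OH:2][B:6]1OCCO1)([c:1]1cc[nH]c1/C=C/C=C/C=C/C(OCC)=O)([c:3]1ccc(cc1)F)<-[P:4](c1ccccc1)(c1ccccc1)c1ccccc1`

What happens here is the transmetalation of an aryl boronate to palladium. Read the start first: Pd5 bears a formal positive charge, and B6 a formal negative one. Energies and geometries were obtained with the neural network potential OrbMol v2. Now go round the metal. Through C1, Pd5 holds a pyrrole ring, and the ring carbon next to C1 carries a polyene chain ending in an ethyl ester, with the nitrogen-hydrogen group of the ring on its other side. Pd5 carries triphenylphosphine through P4. The remaining donor is O2, a hydroxyl oxygen that also holds B6. B6 sits in a five-membered ring with two oxygens and an ethylene bridge, and it carries a para-fluorophenyl group through C3. Which group moves? C3 leaves B6 for Pd5. In the end form both formal charges are gone, O2 still gives its electrons to Pd5, and B6 has O2 and its two ring oxygens as neighbours. This is a single step of the cycle, from a complex treated as already formed. What does the drawing leave open? The drawing leaves it out, but C3 bridges B6 and Pd5 from the start.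

Follow three points along the path: the first minimum, the transition state and the second minimum. How do the groups stand around the metal? At the transition state C3 stands opposite P4, and O2 opposite C1. The angle P4-Pd5-C3 is 177° at the transition state and 178° in the second minimum. The angle C1-Pd5-C3 reads 93° in the transition state, against 106° in the first minimum and 86° in the second minimum. How far has the aryl group travelled? At the saddle point Pd5-C3 measures 2.14 Å; it is 2.33 Å in the first minimum and 2.04 Å in the second minimum. C3-B6 is 1.64 Å in the first minimum and 1.99 Å at the saddle. What happens at boron meanwhile? B6-O2 is 1.55 Å in the first minimum, 1.46 Å at the saddle and 1.38 Å in the second minimum. The sum of the three oxygen-boron-oxygen angles at B6 is 325° in the first minimum, 341° in the transition structure and 360° in the second minimum.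

Now turn to the energies. The potential was built to copy ωB97M-V with def2-TZVPD. Take one convention with you. Numbers mean gas-phase electronic energy, measured from the first minimum, save where noted. You face an 11.1 kcal/mol barrier in electronic energy and a barrier of 10.8 kcal/mol in free energy at 298 K, Grimme's treatment of low modes. One initial conformer lies behind the barrier. Counted from the start, the final form is 2.5 kcal/mol lower in electronic energy. The free energy of the step at 298 K comes to -2.7 kcal/mol. The second minimum then sits under a return barrier of 13.6 kcal/mol in electronic energy.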